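A dimethylboryl group and a furan ring sit on neighbouring carbons of a five-membered carbon ring in the reaction `C[B:1](C)[C@H:4]1[CH:8]=[CH:7][CH:5]=[C:6]1c1ccoc1>>C[B:1](C)[C@@H:8]1[CH:4]=[C:6](c2ccoc2)[CH:5]=[CH:7]1`. As drawn, from left to right, this step is a [1,5]-sigmatropic shift of a boryl group around a cyclopentadiene ring. The ring of the reactant consists of C4, C8, C7, C5 and C6. C4 is its one saturated carbon, and it bears a hydrogen and the boryl group, whose boron B1 carries two methyl groups. C4 has two ring neighbours, C6 and C8. C6 bears the furan ring, attached through a furan carbon that has no bond to the furan oxygen. C8, C7 and C5 each bear one hydrogen. The two ring double bonds are C8-C7 and C5-C6, and the single bond C7-C5 joins them into the diene. The boron atom changes its ring carbon: B1-C8 forms and B1-C4 breaks in the same step, so the boryl group passes to the ring neighbour of C4 that bears hydrogen, and the carbon bearing the furan ring is left out of the exchange. Around the ring, the carbon-carbon bonds answer this change. C4-C6 rises to a double bond, and C7-C5 rises to a double bond. C8-C7 drops to a single bond, and C5-C6 drops to a single bond. The product has C8 as its saturated ring carbon, bearing hydrogen and boron, while C4 now bears one hydrogen and stands between C8 and the furan-bearing C6. Gas phase, electronic energies, barriers from the reactant at its lowest located minimum; the geometries come from B3LYP-D3(BJ)/def2-SVP. +0.9 kcal/mol: by so much this step's barrier moves from B3LYP-D3(BJ)/def2-SVP, 4.7 kcal/mol, to B3LYP-D3(BJ)/def2-TZVP, 5.6 kcal/mol. Its class, 38 steps computed alike, has a median of +0.7 kcal/mol for that change, with eight of ten from +0.3 kcal/mol to +0.9 kcal/mol: this step lies at the upper edge of that span. Add the class's median to a barrier at B3LYP-D3(BJ)/def2-SVP: in eight of ten or more of these steps the sum lay within 0.4 kcal/mol of the barrier at B3LYP-D3(BJ)/def2-TZVP; on a next step of the class allow for as much. For this step the sum is 5.4 kcal/mol and the barrier at B3LYP-D3(BJ)/def2-TZVP 5.6 kcal/mol: 0.2 kcal/mol apart, within the allowance; taken as it is, the barrier at B3LYP-D3(BJ)/def2-SVP misses that at B3LYP-D3(BJ)/def2-TZVP by 0.9 kcal/mol; this step is itself among the 38 steps counted.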